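To see which bonds have to be made and broken, take the step as drawn: `C/[CH:4]=[C:6](\N)[NH:1][CH:7](C)C>>C[CH2:4]/[C:6](N)=[NH+:1]\[C-:7](C)C`. C4-H7 forms and C7-H7 breaks. Which carbon gives up the hydrogen? C7, the carbon that carries two methyl groups and is joined to N1. Which carbon takes it? C4, which carries a methyl group and is joined to C6 by a double bond. C6-C4 drops to a single bond, and N1-C6 rises to a double bond. Now look at the formal charges: `C/[CH:4]=[C:6](\N)[NH:1][CH:7](C)C` has none, while `C[CH2:4]/[C:6](N)=[NH+:1]\[C-:7](C)C` has a positive charge on N1 and a negative charge on C7. C6 keeps its amino group on both sides of the arrow.

Where do the structures of this path come from? You have the saddle point and the minima on both sides optimised at B3LYP-D3(BJ)/def2-SVP. The other two levels in this case are single points on those structures: take M06-2X/def2-TZVP and then ωB97M-V/def2-TZVP. So what do you want to find out? How high is the barrier at each level? How large is the reaction energy? How far apart do the numbers stand from level to level?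

First the convention: unless something else is named, an energy here is an electronic energy at B3LYP-D3(BJ)/def2-SVP in the gas phase, and a barrier is counted from the minimum at the reactant end of the path. Start with the saddle point as optimised: the calculation gives a barrier in electronic energy above the minimum at the reactant end of the path at B3LYP-D3(BJ)/def2-SVP in the gas phase that comes to 49.0 kcal/mol. Now take the next level on your list. The single point on those structures yields a barrier in electronic energy above the minimum at the reactant end of the path at M06-2X/def2-TZVP//B3LYP-D3(BJ)/def2-SVP in the gas phase that comes to 55.6 kcal/mol. And the last one? That single point comes with a barrier in electronic energy above the minimum at the reactant end of the path at ωB97M-V/def2-TZVP//B3LYP-D3(BJ)/def2-SVP in the gas phase that comes to 54.6 kcal/mol.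

Now turn to the other end of the path. How much energy separates `C/C=C(\N)NC(C)C` from `CC/C(N)=[NH+]\[C-](C)C`? For the optimised minima you get a reaction energy in electronic energy between the minima at the two ends of the path at B3LYP-D3(BJ)/def2-SVP in the gas phase that comes to 37.8 kcal/mol. The first set of single points yields a reaction energy in electronic energy between the minima at the two ends of the path at M06-2X/def2-TZVP//B3LYP-D3(BJ)/def2-SVP in the gas phase that comes to 43.2 kcal/mol. The second set comes with a reaction energy in electronic energy between the minima at the two ends of the path at ωB97M-V/def2-TZVP//B3LYP-D3(BJ)/def2-SVP in the gas phase that comes to 45.0 kcal/mol.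

Back to the barrier, then. How far does each single-point barrier stand from the one at the level of the geometry? Keep the levels in the order you have used so far. In electronic energy in the gas phase, the change from B3LYP-D3(BJ)/def2-SVP to M06-2X/def2-TZVP//B3LYP-D3(BJ)/def2-SVP raises the barrier, counted from the minimum at the reactant end of the path, by 6.6 kcal/mol. For the remaining level, in electronic energy in the gas phase, the change from B3LYP-D3(BJ)/def2-SVP to ωB97M-V/def2-TZVP//B3LYP-D3(BJ)/def2-SVP raises the barrier, counted from the minimum at the reactant end of the path, by 5.6 kcal/mol.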